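Reactant end of the path, every bond as drawn on the left. The step as drawn, left to right: `FC(F)(F)[CH:5]=[CH2:10].O=[N+]([O-])c1cccc([C:2](=[O:8])[O:1][OH:7])c1>>FC(F)(F)[C@H:5]1[CH2:10][O:7]1.O=[N+]([O-])c1cccc([C:2]([OH:8])=[O:1])c1`. As drawn, from left to right, this step is an epoxidation of an alkene by a peracid (the Prilezhaev reaction).

C5 and C10 share the double bond, and C5 carries the trifluoromethyl group. In the other partner a benzene ring bears a nitro group and the part that reacts: C2 holds O8 by a double bond and O1 by a single bond, O1 is bonded to O7, and O7 carries H7. On the right, `FC(F)(F)[C@H:5]1[CH2:10][O:7]1` holds a three-membered ring. O7 bridges C5 and C10 there, and in `[O:1]=[C:2]([OH:8])c1cccc([N+](=O)[O-])c1` the former H7 sits on O8.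

C10-O7, C5-O7 and H7-O8 form, three new bonds. O7-H7 and O7-O1 break. O1-C2 rises to a double bond, while C2-O8 drops to a single bond. C10-C5 drops to a single bond too. Two sets of changes meet at O7: it takes on C5 and C10 and gives up O1 and H7. Counting along the chain, O7, O1, C2 and O8 link the old and new positions of H7.

Conventions for everything below: barriers are counted from the complex of the two partners; unless something else is named they are given in electronic energy, in the gas phase, at B3LYP-D3(BJ)/def2-SVP. Bond orders are Wiberg bond orders in the IAO basis.

Where does the transition state lie? The transition state lies at 50% of the stretch of the path in which the bonds change. Look at O7 and H7 there: 50% into the stretch of the path in which the bonds change, the electronic energy at B3LYP-D3(BJ)/def2-SVP in the gas phase stands at 23.3 kcal/mol above the complex of the two partners; C10-O7 is 2.06 Å long (bond order 0.35), C5-O7 is 1.97 Å long (0.37), H7-O8 is 1.54 Å long (0.19), O7-H7 is 1.04 Å long (0.67), O7-O1 is 1.85 Å long (0.50). For the step the calculation gives a barrier of 23.3 kcal/mol in electronic energy above the complex of the two partners at B3LYP-D3(BJ)/def2-SVP in the gas phase. Beside it stands a barrier of 31.7 kcal/mol in electronic energy above the complex of the two partners at ωB97M-V/def2-TZVP//B3LYP-D3(BJ)/def2-SVP in the gas phase.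

How far have the bond changes come at this transition state? Judged by how far the bond changes have come at the transition state, 32% on average (under 40% early, over 60% late), the transition state is early; the per cent of the stretch says where it lies on the way, which is another measure. Which of C5-O7 and C10-O7 has come further at the transition state? C5-O7 and C10-O7 are about equally far along at the transition state. And C5-O7 against H7-O8 at that point? C5-O7 is further along than H7-O8 at the transition state. What about O7-O1 against O7-H7 there? At the transition state, O7-H7 is less advanced than O7-O1.

Do O7-O1, O7-H7 and H7-O8 change together or one after the other? Along the path O7-H7 lags behind O7-O1, and along the path O7-O1 changes before H7-O8. For the pair on H7, along the path H7-O8 and O7-H7 change together. On O7, O7-O1 is half changed at 51% of the stretch of the path in which the bonds change, and O7-H7 is half changed at 78% of that stretch. Along the path the bonds change in one stage.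

Then watch H7 between O7 and O8: 97% into the stretch of the path in which the bonds change, the electronic energy at B3LYP-D3(BJ)/def2-SVP in the gas phase stands at 18.4 kcal/mol below the complex of the two partners; C10-O7 is 1.68 Å long (bond order 0.84), C5-O7 is 1.59 Å long (0.86), H7-O8 is 1.00 Å long (0.69), O7-H7 is 1.58 Å long (0.16), O7-O1 is 2.21 Å long (0.04). At 97% of that stretch the path is not yet at its end: the energy there lies 38.1 kcal/mol above the minimum at the product end of the path. For the step as a whole, the calculation finds a reaction energy in electronic energy between the minima at the two ends of the path at B3LYP-D3(BJ)/def2-SVP in the gas phase that comes to -56.5 kcal/mol.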